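The question: follow the step `C[C:1]#[N+:2][CH-:8]/[CH:9]=[C:6](/c1ccccc1F)[CH3:10]>>C/[CH:1]=[N:2]/[CH:8]=[CH:9]\[C:6](c1ccccc1F)=[CH2:10]` from the reactant end of its path to the product end, and give the height of its barrier.

On the left, C1 is the nitrile carbon: it carries a methyl group and is joined to N2, which bears the formal positive charge. N2 is joined to C8, which bears the formal negative charge and one hydrogen. C8 is joined to C9, and C9 is doubly bonded to C6. C6 carries a phenyl ring with fluorine ortho to the point of attachment, and it carries the methyl group C10, one of whose hydrogens is H10. On the right, C1 holds the former H10 next to its methyl group and stays joined to N2, C6 keeps the ring, C10 is a methylene end, and neither N2 nor C8 carries a formal charge.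

As drawn, from left to right, this step is a [1,6] shift of hydrogen from a methyl group, cis to the dipole on the far carbon of the vinyl group, to the nitrile carbon of a C-vinyl nitrile ylide, giving a 2-azatriene. The atoms C10, C6, C9, C8, N2 and C1 make up the chain along which H10 moves. By bond order is meant the Wiberg bond order in the IAO basis, by charge the IAO charge. One bond forms, H10-C1, and one breaks, H10-C10. Along the chain, C10-C6 rises to a double bond, C9-C8 rises to a double bond, C6-C9 drops to a single bond, and C1-N2 drops from a triple to a double bond.

What is open is the energy of this shift and the place of its saddle point on the path. Unless the sentence names something else, read every energy as electronic energy at B3LYP-D3(BJ)/def2-SVP in the gas phase and every barrier as measured from the minimum at the reactant end of the path.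

Start with H10 and its two carbons, C10 and C1: once 25% of the stretch of the path in which the bonds change lies behind, the electronic energy at B3LYP-D3(BJ)/def2-SVP in the gas phase has come to 6.4 kcal/mol above the minimum at the reactant end of the path; H10-C1 measures 1.93 Å (bond order 0.08), H10-C10 measures 1.12 Å (0.86). Where does the transition state lie? 61% of the stretch of the path in which the bonds change lies before the transition state. What lengths do H10-C1 and H10-C10 have at that place on the path? Once 61% of the stretch of the path in which the bonds change lies behind, the electronic energy at B3LYP-D3(BJ)/def2-SVP in the gas phase has come to 11.0 kcal/mol above the minimum at the reactant end of the path; H10-C1 measures 1.42 Å (bond order 0.39), H10-C10 measures 1.30 Å (0.54). How high is the barrier? The calculation finds a barrier that comes to 11.0 kcal/mol in electronic energy above the minimum at the reactant end of the path at B3LYP-D3(BJ)/def2-SVP in the gas phase. Beside it stands a barrier that comes to 12.9 kcal/mol in electronic energy above the minimum at the reactant end of the path at ωB97M-V/def2-TZVP//B3LYP-D3(BJ)/def2-SVP in the gas phase. How far have H10-C1 and H10-C10 changed at the transition state? At the transition state the two forming and breaking bonds stand, on average, at 43% of their change in bond order; under 40% counts as early and over 60% as late, so it is central; the per cent of the stretch measures something else, the place on the way. Along the path the bonds change in one stage.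

Look once more at H10, C1 and C10: once 98% of the stretch of the path in which the bonds change lies behind, the electronic energy at B3LYP-D3(BJ)/def2-SVP in the gas phase has come to 3.2 kcal/mol below the minimum at the reactant end of the path; H10-C1 measures 1.11 Å (bond order 0.87), H10-C10 measures 2.00 Å (0.05). The point at 98% of that stretch is not the path's end: its energy stands 17.7 kcal/mol above the minimum at the product end of the path. The calculation gives a reaction energy that comes to -20.9 kcal/mol in electronic energy between the minima at the two ends of the path at B3LYP-D3(BJ)/def2-SVP in the gas phase.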